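Start with what sits where on `C=CCOc1cccc(CC)c1`, labelled `CC[c:13]1[cH:9][cH:11][cH:1][c:7]([O:6][CH2:2][CH:8]=[CH2:12])[cH:10]1`. The ring carries two groups. O6 stands on C7 and leads into the allyl chain: C2, then C8, then the terminal C12. The ethyl group stands on C13. C7 has two ring neighbours, and they differ. C10 carries a hydrogen and lies between C7 and C13, right next to the ethyl-bearing carbon. C1 also carries a hydrogen, but its other neighbour is C11, which has only a hydrogen of its own.

Now the fork. All four paths break O6-C2, and in all four C12 bonds to a ring neighbour of C7. Paths 1 and 2 form C1-C12 and end in `[CH2:2]=[CH:8][CH2:12][C@H:1]1[CH:11]=[CH:9][C:13](CC)=[CH:10][C:7]1=[O:6]`. Path 3 forms C10-C12 and ends in `[CH2:2]=[CH:8][CH2:12][C@@H:10]1[C:7](=[O:6])[CH:1]=[CH:11][CH:9]=[C:13]1CC`. Path 4 forms the same bond and ends in `[CH2:2]=[CH:8][CH2:12][C@H:10]1[C:7](=[O:6])C=C[CH:9]=[C:13]1CC`. These last two products are mirror images, but the hand drawn is arbitrary: the reactant is achiral, so each path gives both enantiomers. Everywhere C7-O6 rises to a double bond, C2-C8 rises to a double bond and C8-C12 drops to a single bond. Six atoms form the ring at the transition state: C7, O6, C2, C8, C12 and the attacked ring carbon. That ring is a chair on paths 1 and 3 and a boat on paths 2 and 4. So there are two ring carbons and two shapes, four paths in all.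

From the structures alone, both variables should matter. The forecaster reasoned that attack at C10 would build the new stereocentre right beside the ethyl group. Attack at C1 would place the new bond on the open side of the ring, remote from that group. The forecaster thought that the shape would weigh more. A chair should keep the two partial bonds staggered, and a boat should eclipse them. The forecaster judged that the chair's margin would exceed the cost of the ethyl group. The forecaster expected that the barriers would rise from the chair at C1 through the chair at C10 and the boat at C1 to the boat at C10.

Barriers are counted from the reactant at its lowest located minimum; unless something else is named they are given in electronic energy, in the gas phase, at ωB97M-V/def2-TZVP//B3LYP-D3(BJ)/def2-SVP. The blind forecast that the barriers would rise in the order path 1, path 3, path 2 and path 4 holds as far as the calculation tells them apart: in rising order of the barrier in electronic energy above the reactant at its lowest located minimum at ωB97M-V/def2-TZVP//B3LYP-D3(BJ)/def2-SVP in the gas phase: path 3, 38.9 kcal/mol, and path 1, 39.4 kcal/mol, about the same; path 4, 43.9 kcal/mol, and path 2, 44.2 kcal/mol, about the same.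

Take the two chairs side by side: the barrier in electronic energy above the reactant at its lowest located minimum at ωB97M-V/def2-TZVP//B3LYP-D3(BJ)/def2-SVP in the gas phase of path 1 and that of path 3 lie 0.5 kcal/mol apart, which counts as about the same. Path 3 and path 1 lie too close to name a winner. Against the boat at the same ring carbon, the barrier in electronic energy above the reactant at its lowest located minimum at ωB97M-V/def2-TZVP//B3LYP-D3(BJ)/def2-SVP in the gas phase of path 3 lies 5.0 kcal/mol below that of path 4. Against the boat at C1, the barrier in electronic energy above the reactant at its lowest located minimum at ωB97M-V/def2-TZVP//B3LYP-D3(BJ)/def2-SVP in the gas phase of path 3 lies 5.3 kcal/mol below that of path 2.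

The product side comes next. Path 3 has a reaction energy on path 3 of 7.8 kcal/mol in electronic energy between the separate, relaxed molecules of the two sides at ωB97M-V/def2-TZVP//B3LYP-D3(BJ)/def2-SVP in the gas phase. Path 1 has a reaction energy on path 1 of 6.9 kcal/mol in electronic energy between the separate, relaxed molecules of the two sides at ωB97M-V/def2-TZVP//B3LYP-D3(BJ)/def2-SVP in the gas phase. Path 4 has a reaction energy on path 4 of 7.9 kcal/mol in electronic energy between the separate, relaxed molecules of the two sides at ωB97M-V/def2-TZVP//B3LYP-D3(BJ)/def2-SVP in the gas phase. The small gap between the two products of attack at C10 can only come from the conformers computed. Path 2 has a reaction energy on path 2 of 6.8 kcal/mol in electronic energy between the separate, relaxed molecules of the two sides at ωB97M-V/def2-TZVP//B3LYP-D3(BJ)/def2-SVP in the gas phase.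

Now the saddle points themselves. Charges are IAO charges and bond orders are Wiberg bond orders in the IAO basis, at B3LYP-D3(BJ)/def2-SVP. Path 3 arrives there with lengths of 2.20 Å for C10-C12 and 2.11 Å for O6-C2 at the transition state of path 3. At the transition state of path 3, C10-C12 is less advanced than O6-C2. Path 1 shows lengths of 2.20 Å for C1-C12 and 2.11 Å for O6-C2 at the transition state of path 1. At the transition state of path 1, O6-C2 is further along than C1-C12. On path 4 the optimised structure has lengths of 2.27 Å for C10-C12 and 2.18 Å for O6-C2 at the transition state of path 4. At the transition state of path 4, O6-C2 is further along than C10-C12. Path 2 comes with lengths of 2.27 Å for C1-C12 and 2.19 Å for O6-C2 at the transition state of path 2. O6-C2 is further along than C1-C12 at the transition state of path 2. The transition state is central in all four paths.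

For the charges, compare the chair and the boat at C10. Path 3 carries a charge of -0.45 e on O6 at the transition state of path 3 and a charge of -0.16 e on C10. Path 4 carries a charge of -0.46 e on O6 at the transition state of path 4 and a charge of -0.17 e on C10.

Back to the bond that breaks on every path. In rising order of the length of O6-C2 at the transition state: path 1, 2.11 Å, and path 3, 2.11 Å, about the same; path 4, 2.18 Å, and path 2, 2.19 Å, about the same. Does the O6-C2 distance at the transition state go along with the barrier here?

Among the four paths, in every pair that differs in both, the lower barrier in electronic energy above the reactant at its lowest located minimum at ωB97M-V/def2-TZVP//B3LYP-D3(BJ)/def2-SVP in the gas phase goes with the shorter O6-C2 distance at the transition state.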